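The question: how far along its path does the saddle point of the step `[CH:2]#[N+:8][NH-:9].COC[C:4](C(=O)OC)=[CH2:5]>>COC[C@:4]1(C(=O)OC)[CH:2]=[N:8][NH:9][CH2:5]1` lie, and does this step stand with its class in that respect?

The ring of atoms in which the bonds change runs C2, N8, N9, C5, C4 and back to C2: at the saddle point these reacting atoms form a ring of five atoms. Three of them come from `[CH:2]#[N+:8][NH-:9]`, a chain of three heavy atoms. C2, at one end, carries one hydrogen and is drawn with a triple bond to N8, the middle nitrogen, which bears a formal positive charge. N9, at the other end, carries one hydrogen and a formal negative charge. Neither end of this molecule bears any group other than hydrogen. The other two ring atoms come from `[CH2:5]=[C:4](COC)C(=O)OC`, whose double bond joins C4 to C5. C5 is a methylene end with two hydrogens and nothing else. C4 bears two groups: a methoxymethyl group, attached through its methylene carbon, and a methyl ester group, attached through its carbonyl carbon. The product is `COC[C@]1(C(=O)OC)C=NNC1`.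

The step drawn here, read from left to right, is a 1,3-dipolar cycloaddition of a nitrile imine to an alkene.

Setting the two sides of the drawing against each other gives the changes. Two bonds form in this step, and none breaks. C2-C4 forms, a new bond from the hydrogen-bearing carbon of the chain to the carbon that holds both groups. N9-C5 forms, a new bond from the nitrogen end of the chain to the methylene end of the alkene. With both of these in place, a ring closes. C2-N8 drops to a double bond, and C4-C5 drops to a single bond. The formal charges on N8 and N9 are absent from the drawn product. There, C2 still carries its hydrogen, N9 still carries its hydrogen, and C5 still carries two hydrogens and stands between N9 and C4. C4 has four carbon neighbours, C2, C5 and one carbon of each of its two groups, and the product is drawn with a defined configuration at that atom. The two groups on C4 pass through the step unchanged.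

At B3LYP-D3(BJ)/def2-SVP in the gas phase: electronic energies, counted from the complex of the two partners; a bond's progress is the share made of its change in Wiberg bond order between the path's two ends. The barrier comes to 8.8 kcal/mol, the reaction energy to -53.2 kcal/mol. At the saddle point C2-C4 measures 2.41 Å (bond order 0.20) and N9-C5 measures 2.27 Å (bond order 0.28). 25%: so far, on the mean, the two forming bonds have come at the saddle point; over 273 steps of the class, computed alike, the median is 23%, and the middle eight tenths run from 19% to 26%: this step lies at the upper edge of that span, within a point of its end. Halved at the median of their reaction energies, -56.0 kcal/mol, these steps show a median of 22% at the saddle points of the more downhill half and of 25% in the other half: in this class the bonds have come less far at the saddle points of the more downhill steps; this step is of the less downhill half. Three classes, computed alike and ordered by their median reaction energies, each with that median and, behind it, the median of how far the bonds have come at its saddle points: this step's own class, 273 steps: -56.0 kcal/mol, 23%; 97 steps of the kind a transfer of two hydrogens from an amine borane to a carbonyl group: -15.3 kcal/mol, 38%; 73 steps of the kind a 1,5-shift of an acyl group between the two oxygens of an enol ester of a 1,3-dicarbonyl compound: +0.3 kcal/mol, 50%. A next step of this step's class has 4 points to allow for around the class's median: eight of ten or more of its steps keep within that; less far the more downhill that next step is.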